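`O/N=[CH:2]\[C:7](=[O:9])[NH:6]O`

What sits at the reacting atoms? C7 is a carbonyl carbon, double-bonded to O9 and flanked by C2 and N6. C2 is the carbon of an oxime: it bears one hydrogen and a double bond to a nitrogen that carries a hydroxy group. N6 bears one hydrogen and a hydroxy group of its own. The reactant is an open chain, and C7 stands inside it.

The step as drawn is `O/N=[CH:2]\[C:7](=[O:9])[NH:6]O>>[O+:9]#[C-:7].O/N=[CH:2]\[NH:6]O`. A carbon-nitrogen bond forms, a carbon-carbon bond breaks, a carbon-nitrogen bond breaks and a carbon-oxygen double bond becomes a triple bond: this step and the other members of its class, steps that start from one molecule, taken from a public data set and computed anew, share this pattern of bonds. Of a structure only the changing bonds, and which of them have an atom in common, decide on membership; 10 non-hydrogen atoms is the largest member's size.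

Which bonds change between these atoms? Both single bonds that hold C7 in the chain are lost: C7-C2 breaks and N6-C7 breaks. The two atoms they held are joined to each other: N6-C2 forms. C7-O9 rises to a triple bond. At the saddle point, three of the four labelled atoms, C2, C7 and N6, form a ring, and O9 lies outside it.

What is new in the products? One molecule has become two. The first is carbon monoxide, drawn with a formal negative charge on C7 and a formal positive charge on O9. In the second, C2 now carries two nitrogen atoms, the oxime nitrogen and N6.

One level throughout, B3LYP-D3(BJ)/def2-SVP, gas phase, geometries and harmonic frequencies included; in this class one molecule passes through the saddle point; each barrier is taken from the minimum at the reactant end of the path. No vibration is ever at rest; what all of them keep at absolute zero is the zero-point energy, and its change enters the barrier. This step's barrier goes from 80.9 kcal/mol in electronic energy to 77.1 kcal/mol with zero-point energy: by -3.8 kcal/mol. In the 61 steps counted for this class the median correction is -3.0 kcal/mol, four in five from -3.6 kcal/mol to -2.3 kcal/mol; this step's correction lies under that range. Taking 3.0 kcal/mol off the electronic barrier of each of these steps gave the one with zero-point energy to within 0.7 kcal/mol in at least four cases in five: the margin to keep. The rule's answer for this step is 77.9 kcal/mol, the calculated barrier 77.1 kcal/mol; they part by 0.8 kcal/mol: outside the margin.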